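Bonds to track in `CC(C)O[C:9]1=[CH:3][C:4](=O)[C@@H:5]1C>>CC(C)O/[C:9]([CH:3]=[C:4]=O)=[CH:5]/C`: C4-C5 breaks, C4-C3 rises to a double bond, C9-C5 rises to a double bond, and C3-C9 drops to a single bond. Reading the drawing atom by atom: C4 keeps its oxygen and ends up with double bonds to C3 and to that oxygen. C5 keeps its methyl group and ends up doubly bonded to C9. The drawn reactant holds a ring of four atoms, and the drawn product is an open chain.

The bonds are the same in `C[C@@H:5]1[C:4](=O)[CH:3]=[C:9]1c1c(F)c(F)c(F)c(F)c1F>>C/[CH:5]=[C:9](/c1c(F)c(F)c(F)c(F)c1F)[CH:3]=[C:4]=O`, with one thing swapped: the group on C9. The isopropoxy member has that group joined to C9 through oxygen, and the pentafluorophenyl member has its fluorinated ring joined to C9 through carbon. C9 is bonded to C5, one end of the breaking bond, which puts the varied group one atom away from C4-C5, next to an atom that loses a bond.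

Open questions for this pair, to keep in front of me. How high is the barrier in each member? How long is C4-C5 at each saddle point, and how far has it travelled? Where does each step end?

Ground rules for the energies: what follows is electronic energy at ωB97M-V/def2-TZVP on geometries from B3LYP-D3(BJ)/def2-SVP in the gas phase wherever nothing else is named, with each barrier counted from the reactant at its lowest located minimum. Now the swap itself: going from the pentafluorophenyl member to the isopropoxy member lowers the barrier in electronic energy above the reactant at its lowest located minimum at ωB97M-V/def2-TZVP//B3LYP-D3(BJ)/def2-SVP in the gas phase by 3.3 kcal/mol, from 33.7 kcal/mol to 30.4 kcal/mol.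

On to the two transition states. The bond to question is C4-C5. The optimised structures show C4-C5 measuring 2.16 Å at the transition state of the isopropoxy member, against C4-C5 measuring 2.13 Å at the transition state of the pentafluorophenyl member. A note for the next question: by bond order is meant the Wiberg bond order in the IAO basis, at B3LYP-D3(BJ)/def2-SVP. How far has C4-C5 travelled toward the product at each saddle point? In the calculation, the share of its change in bond order that C4-C5 has made at the transition state of the pentafluorophenyl member, 61%, and that at the transition state of the isopropoxy member, 61%, are about the same. As for the position along the path, the transition state is late in both members.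

Then the end of the step, the two open-chain products: the reaction energy in electronic energy between the reactant and the product, each at its lowest located minimum at ωB97M-V/def2-TZVP//B3LYP-D3(BJ)/def2-SVP in the gas phase for the pentafluorophenyl member, 1.3 kcal/mol, is lower than that for the isopropoxy member, 6.2 kcal/mol.

Last note to self, the pair of barriers once more: the barrier in electronic energy above the reactant at its lowest located minimum at B3LYP-D3(BJ)/def2-SVP in the gas phase for the isopropoxy member, 27.0 kcal/mol, is lower than that for the pentafluorophenyl member, 30.7 kcal/mol.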